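Student: How far does the barrier of this step shift between the two calculations, and what should I allow for on a next step of its kind?

Tutor: Look at what stands on the reacting atoms in `C/[CH:3]=[CH:9]\N.O=[CH:8][NH:7]O>>C[C@H:3]([C@H:9](N)[CH:8]=O)[NH:7]O`: a methyl group on C3, an amino group on C9, a doubly bonded oxygen on C8 and a hydroxyl group on N7. A carbon-carbon bond forms, a carbon-nitrogen bond forms, a carbon-nitrogen bond breaks and a carbon-carbon double bond becomes a single bond: this pattern the step shares with the other members of its class, steps that start from two molecules, all from a public data set, all recomputed alike. The sorting looks at the changing bonds and at which of them share an atom, at nothing beyond in the molecules; the members hold up to 10 non-hydrogen atoms. One molecule, `C/[CH:3]=[CH:9]\N`, is a three-carbon chain with a double bond between C3 and C9, and as drawn its methyl and amino groups lie on the same side of that double bond. The other, `O=[CH:8][NH:7]O`, is a formamide with a hydroxyl group on its nitrogen: C8 is the formyl carbon, joined to N7, and N7 also carries one hydrogen. Two bonds form, C9-C8 and C3-N7. N7-C8 breaks, and C9-C3 drops to a single bond. At the saddle point, C3, C9, C8 and N7 make up a ring of four atoms. In the product, `C[C@@H:3]([NH:7]O)[C@H:9](N)[CH:8]=O`, C3 now bears N7 with its hydroxyl group, and C9 bears the formyl group; each of these two carbons is drawn as a stereocentre. Geometries from B3LYP-D3(BJ)/def2-SVP; on them electronic energies in the gas phase, barriers from the separated molecules. The barrier of this step: 54.1 kcal/mol at B3LYP/def2-SVP; 48.2 kcal/mol at B3LYP-D3(BJ)/def2-SVP; the move, -5.9 kcal/mol. For that change the class's median is -7.1 kcal/mol over 217 steps computed alike; eight of ten lie between -9.3 kcal/mol and -5.9 kcal/mol; this step lies at the upper edge of that span. To estimate the barrier at B3LYP-D3(BJ)/def2-SVP of a next step computed alike, take its barrier at B3LYP/def2-SVP, add the median of the class and keep 2.2 kcal/mol as allowance; eight of ten or more of the counted steps lay inside. This step's own barriers, 54.1 kcal/mol at B3LYP/def2-SVP and 48.2 kcal/mol at B3LYP-D3(BJ)/def2-SVP, differ by 5.9 kcal/mol; once the median is added the distance is 1.2 kcal/mol (the sum: 47.0 kcal/mol): within the allowance. This step is itself among the 217 steps counted.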